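The bonds to watch in `CS[C:8](=[S:4])[O:2][c:9]1ccccc1-c1cccc(C#N)c1>>CS[C:8]([S:4][c:9]1ccccc1-c1cccc(C#N)c1)=[O:2]` are C9-S4, which forms, and C9-O2, which breaks. As drawn, from left to right, this step is a 1,3 shift of an aryl group from oxygen to sulfur in O-aryl thiono compounds. Now look at the atoms around them. C9 is a ring carbon, and the neighbouring ring carbon carries the second ring with its cyano group. O2 and S4 are both bonded to C8, and C8 also bears the methylthio group. What else changes in the drawing? O2-C8 rises to a double bond, and C8-S4 drops to a single bond.

You now have three questions in front of you. How high is the saddle point between these two structures? From where do you count that height? And what becomes of the number when you change the level of theory?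

Let's fix a convention before any energy appears: unless something else is named, an energy here is an electronic energy at ωB97M-V/def2-TZVP on geometries from B3LYP-D3(BJ)/def2-SVP in the gas phase and a barrier is counted from the reactant at its lowest located minimum. For this saddle point, the calculation arrives at a 42.1 kcal/mol barrier at ωB97M-V/def2-TZVP//B3LYP-D3(BJ)/def2-SVP in the gas phase, in electronic energy, above the reactant at its lowest located minimum.

Where else can you start the count? You have one molecule here, with no partners to separate, but the minimum at the reactant end of the path is a starting point of its own. Counting from there, you get a 42.1 kcal/mol barrier at ωB97M-V/def2-TZVP//B3LYP-D3(BJ)/def2-SVP in the gas phase, in electronic energy, above the minimum at the reactant end of the path.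

Now keep the geometries and change the level. On the geometries optimised at B3LYP-D3(BJ)/def2-SVP, the saddle point's and those of the minima on both sides, the barrier in electronic energy above the reactant at its lowest located minimum in the gas phase comes to 40.1 kcal/mol at B3LYP-D3(BJ)/def2-SVP, 38.2 kcal/mol at B3LYP-D3(BJ)/def2-TZVP, 45.4 kcal/mol at M06-2X/6-31G(d), 39.2 kcal/mol at PBE0-D3(BJ)/def2-TZVP and 42.1 kcal/mol at ωB97M-V/def2-TZVP.

What does each level do to the value from the geometry's own level? Take them one at a time. Set against B3LYP-D3(BJ)/def2-SVP, B3LYP-D3(BJ)/def2-TZVP//B3LYP-D3(BJ)/def2-SVP lowers the barrier, counted from the reactant at its lowest located minimum, by 1.9 kcal/mol; both barriers are in electronic energy in the gas phase. Next comes the second comparison. Set against B3LYP-D3(BJ)/def2-SVP, M06-2X/6-31G(d)//B3LYP-D3(BJ)/def2-SVP raises the barrier, counted from the reactant at its lowest located minimum, by 5.3 kcal/mol; both barriers are in electronic energy in the gas phase. And the third? Set against B3LYP-D3(BJ)/def2-SVP, PBE0-D3(BJ)/def2-TZVP//B3LYP-D3(BJ)/def2-SVP moves the barrier, counted from the reactant at its lowest located minimum, by 0.9 kcal/mol: the two values count as about the same; both barriers are in electronic energy in the gas phase.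

Where does the step lead? It leads to `CS[C:8](=[O:2])[S:4][c:9]1ccccc1-c1cccc(C#N)c1`, where C9 carries S4 and C8 carries O2 as a double bond. The calculation reaches a -12.2 kcal/mol reaction energy at B3LYP-D3(BJ)/def2-SVP in the gas phase, in electronic energy, between the minima at the two ends of the path. It also returns a -13.0 kcal/mol reaction energy at ωB97M-V/def2-TZVP//B3LYP-D3(BJ)/def2-SVP in the gas phase, in electronic energy, between the minima at the two ends of the path.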